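What has to be known about `C[CH:7]=[N+:2]=[N-:4].Fc1cccc(C[C:6]#[CH:5])c1>>C[C@H:7]1[N:2]=[N:4][CH:5]=[C:6]1Cc1cccc(F)c1` before anything can be said of its barrier? The forecaster thought first of C7 as the nucleophilic end of the diazo unit. It expected the methyl group on that carbon to raise the electron density there and to make C7 somewhat more reactive toward the alkyne.

As drawn, from left to right, this step is a 1,3-dipolar cycloaddition of a diazo compound to an alkyne.

Partner A is `C[CH:7]=[N+:2]=[N-:4]`, which bears N2, N4 and C7, and partner B is `[CH:5]#[C:6]Cc1cccc(F)c1`, which bears C5 and C6.

The drawn product has a ring of five atoms: C7, N2, N4, C5 and C6. C5 carries only hydrogen, and C6 carries the methylene group that leads to the fluorinated ring. In the drawn product C7-N2 drops to a single bond, and the triple bond C6-C5 ends as a double bond.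

What of the alkyne itself? The forecaster judged the fluorinated ring to be remote from the reacting atoms. It reasoned that the alkyne would behave much like an ordinary alkyl-substituted terminal alkyne. The new bonds join C7 to C6 and N4 to C5. The forecaster expected this orientation to be a bit more costly than the alternative one. From these points the forecaster inferred a figure for the barrier.

And what of the geometry at the top of the climb? The forecaster expected the two forming bonds to be unequal at the transition state. It reasoned that C7-C6 would join the most nucleophilic and most polarizable centres and would be the shorter of the two. N4-C5 was expected to trail at a clearly greater distance. The forecaster expected an early transition state because it judged the step strongly exothermic.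

Each of these points needs its own number, and the height of the climb comes first. The setting, unless another is named: electronic energy, ωB97M-V/def2-TZVP//B3LYP-D3(BJ)/def2-SVP, the gas phase, with a barrier measured from the complex of the two partners. The calculation gives an 18.9 kcal/mol barrier above the complex of the two partners, in electronic energy at ωB97M-V/def2-TZVP//B3LYP-D3(BJ)/def2-SVP in the gas phase. The blind forecast of 17.0 kcal/mol for the barrier in electronic energy above the complex of the two partners at ωB97M-V/def2-TZVP//B3LYP-D3(BJ)/def2-SVP in the gas phase proved 1.9 kcal/mol too low, which counts as a hit.

Is there any stop along the way? The path runs in one stage. What separates the two ends of that path in energy? The calculation arrives at a reaction energy of -54.4 kcal/mol between the minima at the two ends of the path, in electronic energy at ωB97M-V/def2-TZVP//B3LYP-D3(BJ)/def2-SVP in the gas phase.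

Now the distances, one bond at a time. The optimised structure has a C7-C6 distance of 2.27 Å at the transition state. The forecast of 2.25 Å for C7-C6 proved 0.02 Å too short, which counts as a hit. The same structure has an N4-C5 distance of 2.31 Å. The forecast of 2.48 Å for N4-C5 proved 0.17 Å too long. For comparison, the other end of the path has a C7-C6 distance of 1.50 Å at the product end of the path and an N4-C5 distance of 1.43 Å.

Distances alone leave open what the electrons are doing, and two further quantities need a convention. Charges are IAO charges and bond orders are Wiberg bond orders in the IAO basis, at B3LYP-D3(BJ)/def2-SVP. Has charge passed between the two molecules? Partner A has given up 0.11 e of charge at the transition state, and partner B has taken up 0.11 e of charge at the transition state. Which pair of frontier orbitals stands closer? The gap from the HOMO of partner A to the LUMO of partner B at B3LYP-D3(BJ)/def2-SVP, 5.1 eV, is smaller than the gap from the HOMO of partner B to the LUMO of partner A at B3LYP-D3(BJ)/def2-SVP, 5.6 eV.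

The remaining question is how far the bonds have come. The transition state shows C7-C6 with a bond order of 0.29 at the transition state and N4-C5 with a bond order of 0.26. Of the bonds already present, the calculation has C7-N2 with a bond order of 1.30, C6-C5 with a bond order of 2.57 and N2-N4 with a bond order of 2.28. C7-C6 stands at 29% of its change in bond order, and N4-C5 stands at 24% of its change in bond order. The two forming bonds have made 26% of their change in bond order on average. The blind forecast that the transition state would be early holds: the saddle point is early.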